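Here is the step for today, and keep your eye on the labels as you read it: `O=[c:7]1[o:2][n:3][c:5]([CH2:1]CC(F)F)[o:8]1>>O=[C:7]=[O:2].FC(F)C[CH2:1][N:3]=[C:5]=[O:8]`.

The forecaster thought of one concerted fragmentation as soon as it saw the ring. It reasoned that N3-O2 would break as the weak link of the ring. It expected C7-O8 to open and release carbon dioxide in that same event. It pictured C1 leaving C5 and attaching to N3 during the same motion. The forecaster reasoned that this shift of C1 onto N3 would make the whole fragmentation tolerable.

Before we go on with that reasoning, what can you read off the drawing yourself? The ring has five atoms: C7, O2, N3, C5 and O8. C7 carries a doubly bonded oxygen outside the ring, and C5 carries a chain of three carbons that starts at C1 and ends in a carbon with two fluorines. Count the changes and you find that C1-N3 forms, while C1-C5, N3-O2 and C7-O8 break. C7 leaves with O2 and its outer oxygen, so those three atoms are the carbon dioxide. N3, C5 and O8 stay with the chain, so they make up the isocyanate.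

The step drawn here, read from left to right, is a loss of carbon dioxide from a dioxazolone to an isocyanate (the Lossen type).

Now, how high would you put the barrier? The forecaster reasoned that the release of carbon dioxide would give the step a strong drive, but it thought that stretching several bonds at once would still demand a real climb. From those two thoughts it settled on one figure for the free energy barrier.

And the shape of the saddle point? The forecaster pictured C1 midway in its shift, and it expected C1-C5 to be clearly stretched there. It expected C7-O8 to be lengthened as well, with carbon dioxide getting ready to leave. Several bonds should be partly broken and C1-N3 partly made, so the forecaster concluded that the transition state would sit in the middle of the path.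

Let us leave the drawing and open the calculation, and first you need its terms: unless something else is named, an energy here is a free energy (harmonic, 1 M) at PBE0-D3(BJ)/def2-SVP on geometries from B3LYP-D3(BJ)/def2-SVP in the gas phase, and a barrier is counted from the reactant at its lowest located minimum.

The path has a single stage. Its one saddle point has a single imaginary frequency of 380i cm-1. How high is that pass? The climb comes out as a barrier of 42.1 kcal/mol in free energy (harmonic, 1 M) above the reactant at its lowest located minimum at PBE0-D3(BJ)/def2-SVP//B3LYP-D3(BJ)/def2-SVP in the gas phase. The blind forecast of 39.0 kcal/mol for the barrier in free energy (harmonic, 1 M) above the reactant at its lowest located minimum at PBE0-D3(BJ)/def2-SVP//B3LYP-D3(BJ)/def2-SVP in the gas phase came out 3.1 kcal/mol too low. Across the whole step, the calculation reports a reaction energy in free energy (harmonic, 1 M) between the separate, relaxed molecules of the two sides at PBE0-D3(BJ)/def2-SVP//B3LYP-D3(BJ)/def2-SVP in the gas phase that comes to -46.2 kcal/mol.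

Now for the geometry, one bond at a time. Take the bond by which the chain is tied to the ring carbon. The optimised structures give a C1-C5 distance of 1.48 Å at the reactant end of the path and a C1-C5 distance of 1.56 Å at the transition state. The forecast of 1.90 Å for C1-C5 came out 0.34 Å too long.

What about the bond that holds the departing carbon dioxide to O8? The path starts with a C7-O8 distance of 1.39 Å at the reactant end of the path and arrives at a C7-O8 distance of 2.24 Å at the transition state. The forecast of 1.72 Å for C7-O8 came out 0.52 Å too short.

You still need the remaining two bonds. The nitrogen-oxygen bond goes from an N3-O2 distance of 1.41 Å at the reactant end of the path to an N3-O2 distance of 1.92 Å at the transition state. The new bond to nitrogen stands at a C1-N3 distance of 2.20 Å and ends with a C1-N3 distance of 1.43 Å at the product end of the path.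

Distances alone leave the electrons out, so we need one convention here: the bond orders are of Wiberg's kind, in the IAO basis and the charges are IAO charges, at B3LYP-D3(BJ)/def2-SVP. At the saddle point you find a bond order of 0.14 for C1-N3 at the transition state, a bond order of 0.82 for C1-C5 and a bond order of 0.35 for N3-O2. Beside these stands a bond order of 0.15 for C7-O8. The two bonds that go on to carbon dioxide and the isocyanate show a bond order of 1.53 for C5-O8 and a bond order of 1.70 for O2-C7.

How far has each bond come on its own scale? C1-N3 has made 13% of its change in bond order, and C1-C5 has made 19% of its change in bond order. N3-O2 has made 65% of its change in bond order, and C7-O8 has made 85% of its change in bond order. The four forming and breaking bonds have made 46% of their change in bond order on average. The calculation adds a synchronicity of 0.57 at the transition state.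

Turn now to the imaginary mode itself, the motion that carries the molecule over the pass. Of the stretching of the four forming and breaking bonds in the imaginary mode, N3-O2 makes up 46%. Of the stretching of the four forming and breaking bonds in the imaginary mode, C7-O8 makes up 36%.

What do the two ring oxygens do? The path begins with O8 with a charge of -0.30 e at the reactant end of the path and reaches O8 with a charge of -0.49 e at the transition state. Its partner begins with O2 with a charge of -0.21 e at the reactant end of the path and reaches O2 with a charge of -0.29 e at the transition state.

That leaves one question: where on the path does this saddle point stand? On that placing, the blind forecast that the transition state would be central holds: this is a central transition state.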